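`C[Si](C)(C)[C:8]1=[CH:10][C@@H:5]2[O:3][C:6](=O)[C@H:1]1[CH:9]=[C:11]2C(F)F`

The groups I look for in the drawing are a trimethylsilyl group on C8 and a difluoromethyl group on C11: `C[Si](C)(C)[C:8]1=[CH:10][C@@H:5]2[O:3][C:6](=O)[C@H:1]1[CH:9]=[C:11]2C(F)F>>C[Si](C)(C)[c:8]1[cH:10][cH:5][c:11](C(F)F)[cH:9][cH:1]1.O=[C:6]=[O:3]`. The step drawn here, read from left to right, is a retro-Diels-Alder loss of carbon dioxide from the bicyclic adduct of a 2-pyrone and an alkyne. The reactant is a bridged lactone. C1 and C5 are its two bridgeheads, each bearing one hydrogen, and three bridges of two atoms each link them. In one bridge, C8 and C10 share a double bond, with the trimethylsilyl group on C8 and a hydrogen on C10. In the second, C9 and C11 share a double bond, with a hydrogen on C9 and the difluoromethyl group on C11. The third bridge is the lactone: C6, which carries the carbonyl oxygen, is bonded to C1, and the ring oxygen O3 is bonded to C5. C8 is therefore a neighbour of C1, and C11 a neighbour of C5. The six carbons C1, C8, C10, C5, C11 and C9 already form a six-membered ring in the reactant, with two double bonds in it and the two bridgeheads as its saturated positions.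

Two bonds break: C1-C6 and C5-O3, the two links between the lactone bridge and that carbon ring. O3-C6 rises to a double bond. In the carbon ring, C1-C8, C1-C9, C10-C5 and C5-C11 gain double-bond character, while C8-C10 and C9-C11, the two double bonds as drawn, lose some of theirs. What is new in the product `C[Si](C)(C)[c:8]1[cH:10][cH:5][c:11](C(F)F)[cH:9][cH:1]1` is the benzene ring, with the trimethylsilyl group on C8 and the difluoromethyl group on C11 at opposite positions, and a ring hydrogen on each of C1 and C5. C6 and O3, with the carbonyl oxygen, end up as carbon dioxide `O=C=O`.

Both barriers count from the reactant at its lowest located minimum, at B3LYP-D3(BJ)/def2-SVP, with geometries and harmonic frequencies of that level, as an ideal gas at 298.15 K and 1 atm; in this class one molecule passes through the saddle point. The Gibbs free energy of activation is the electronic barrier plus the changes in zero-point energy and thermal enthalpy, plus the entropy term, which is minus the temperature times the change in entropy. 14.6 kcal/mol in electronic energy, 13.0 kcal/mol in free energy: a correction of -1.6 kcal/mol. In the 163 reactions counted for this class the median correction is -1.9 kcal/mol, four in five from -2.2 kcal/mol to -1.5 kcal/mol; here it lies inside that range. What to try on a further reaction of the class: take off 1.9 kcal/mol, allow a margin of 0.4 kcal/mol; at least four cases in five stayed inside that. Here: 14.6 kcal/mol less 1.9 kcal/mol leaves 12.7 kcal/mol, against 13.0 kcal/mol computed: 0.3 kcal/mol apart, inside the margin.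

How often such an estimate holds was counted on some computed cases of the class; for further cases it may hold less often.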